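In `O=[C:8]=[CH:3]/[CH:9]=[C:1](/c1cccc(Cl)c1)[CH:7]=[CH2:5]>>O=[C:8]1[CH2:5][CH:7]=[C:1](c2cccc(Cl)c2)[CH:9]=[CH:3]1` the one bond to be made is C8-C5, and no bond is broken outright.

The step drawn here, read from left to right, is a six-electron ring closure of a dienylketene to a cyclohexa-2,4-dienone.

The reactant `[CH2:5]=[CH:7]/[C:1](=[CH:9]\[CH:3]=[C:8]=O)c1cccc(Cl)c1` carries a ketene unit at one end of its chain: C8 holds the oxygen by a double bond and is doubly bonded to C3 as well. C3 bears one hydrogen and is joined by a single bond to C9, and C9 is doubly bonded to C1. C1 carries the meta-chlorophenyl group and a vinyl group, whose inner carbon is C7 and whose outer carbon is the methylene end C5. Of the two reacting atoms, C8 carries no hydrogen and C5 carries two. Along the chain, C8-C3 drops to a single bond, C3-C9 rises to a double bond, C9-C1 drops to a single bond, C1-C7 rises to a double bond, and C7-C5 drops to a single bond. The product `O=[C:8]1[CH:3]=[CH:9][C:1](c2cccc(Cl)c2)=[CH:7][CH2:5]1` is a six-membered ring of C8, C3, C9, C1, C7 and C5, with C8 as its ketone carbon and C5 as its one methylene.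

Barriers are told in electronic energy, at B3LYP-D3(BJ)/def2-SVP; as its zero a barrier has the minimum at the reactant end of the path; a solvent model enters by single points alone, on the geometries optimised in the gas phase. This step has a barrier of 6.8 kcal/mol in the gas phase and one of 6.6 kcal/mol in a conductor-like polarizable continuum model of toluene, and the shift is -0.2 kcal/mol. Taking the 67 counted steps of the class together, the median shift of the barrier is -0.2 kcal/mol; eight of ten lie between -0.3 kcal/mol and -0.1 kcal/mol; this step, itself counted, lies within that span. As for a further step of this class, the barrier in the conductor-like model of toluene is estimated as the one in the gas phase less 0.2 kcal/mol; that estimate has a margin of 0.1 kcal/mol (so far does the span reach from its median); the margin takes up the spread of the shift: how near a continuum model comes to a real solvent is another matter. For the step at hand, 6.8 kcal/mol less 0.2 kcal/mol gives 6.6 kcal/mol, the very value computed in the conductor-like model of toluene, to the tenth; with nothing taken off the gap would be 0.2 kcal/mol.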